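Two reacting atoms can be picked out of the drawn structures at once. In the sulfide `COCC[S:2]C`, the sulfur S2 is bonded to two carbons: one belongs to a methyl group, and the other begins a two-carbon chain that ends in a methoxy group. The ether oxygen thus stands two carbons away from S2. In the partner `[CH3:9][Br:1]`, the carbon C9 bears three hydrogens and Br1. The labelled reaction is `COCC[S:2]C.[CH3:9][Br:1]>>COCC[S@@+:2](C)[CH3:9].[Br-:1]`.

As drawn, from left to right, this step is a bimolecular alkylation of a sulfide by an alkyl halide to a sulfonium salt.

The bond S2-C9 forms and the bond C9-Br1 breaks. Two neutral molecules enter, and a sulfonium cation with three carbons on sulfur leaves beside a free bromide anion.

From the structures one would expect the diffuse lone pairs of the sulfur to hold the barrier down. The forecaster reasoned that the methoxyethyl arm should weaken the nucleophile only marginally. The forecaster judged that a methyl carbon should be easy to attack. Bromide was expected to be a good leaving group, and the polar continuum should lower the barrier further. The forecaster argued that the bare bromide would be poorly solvated by a continuum alone. The forecaster concluded that the reaction should release energy but only mildly.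

One and the same saddle point can be quoted by several numbers, all of them correct. What follows is electronic energy at ωB97M-V/def2-TZVP on geometries from B3LYP-D3(BJ)/ma-def2-SVP (with p functions on hydrogen) in a conductor-like polarizable continuum model of acetonitrile wherever nothing else is named, with each barrier counted from the separated molecules; the geometries were optimised in that medium too. The calculation arrives at a barrier in electronic energy above the separated molecules at ωB97M-V/def2-TZVP//B3LYP-D3(BJ)/ma-def2-SVP (with p functions on hydrogen) in a conductor-like polarizable continuum model of acetonitrile that comes to 15.7 kcal/mol. On the height of this saddle point, the blind forecast of 22.0 kcal/mol for the barrier in electronic energy above the separated molecules at ωB97M-V/def2-TZVP//B3LYP-D3(BJ)/ma-def2-SVP (with p functions on hydrogen) in a conductor-like polarizable continuum model of acetonitrile came out 6.3 kcal/mol too high.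

A second zero lies at the complex that the two partners form. Taken from there, the same saddle point presents a barrier in electronic energy above the complex of the two partners at ωB97M-V/def2-TZVP//B3LYP-D3(BJ)/ma-def2-SVP (with p functions on hydrogen) in a conductor-like polarizable continuum model of acetonitrile that comes to 19.1 kcal/mol. The distance between the two zeros can also be read at the level of the geometries. Counted from the complex of the two partners the barrier in electronic energy at B3LYP-D3(BJ)/ma-def2-SVP (with p functions on hydrogen) in a conductor-like polarizable continuum model of acetonitrile is 3.8 kcal/mol higher than counted from the separated molecules. The depth of the complex is no sharp number here: in a double-zeta basis close partners borrow each other's basis functions, and that lowers both the complex and the transition state by a few kcal/mol against the separated molecules.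

The geometries stay fixed while the level of theory changes. The level that produced them yields a barrier in electronic energy above the separated molecules at B3LYP-D3(BJ)/ma-def2-SVP (with p functions on hydrogen) in a conductor-like polarizable continuum model of acetonitrile that comes to 9.8 kcal/mol. Next comes a barrier in electronic energy above the separated molecules at PBE0-D3(BJ)/def2-TZVP//B3LYP-D3(BJ)/ma-def2-SVP (with p functions on hydrogen) in a conductor-like polarizable continuum model of acetonitrile that comes to 12.2 kcal/mol. The third alternative gives a barrier in electronic energy above the separated molecules at ωB97X-D/def2-TZVP//B3LYP-D3(BJ)/ma-def2-SVP (with p functions on hydrogen) in a conductor-like polarizable continuum model of acetonitrile that comes to 16.0 kcal/mol.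

The medium is the last thing varied. Going from the gas phase to a conductor-like polarizable continuum model of dichloromethane at B3LYP-D3(BJ)/ma-def2-SVP (with p functions on hydrogen), both on the geometries optimised in a conductor-like polarizable continuum model of acetonitrile, in electronic energy, lowers the barrier, counted from the separated molecules, by 7.0 kcal/mol. Going from the gas phase to a conductor-like polarizable continuum model of acetonitrile at B3LYP-D3(BJ)/ma-def2-SVP (with p functions on hydrogen), both on the geometries optimised in a conductor-like polarizable continuum model of acetonitrile, in electronic energy, lowers the barrier, counted from the separated molecules, by 7.9 kcal/mol. Going from the gas phase to a conductor-like polarizable continuum model of water at B3LYP-D3(BJ)/ma-def2-SVP (with p functions on hydrogen), both on the geometries optimised in a conductor-like polarizable continuum model of acetonitrile, in electronic energy, lowers the barrier, counted from the separated molecules, by 8.1 kcal/mol.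

There remains the question of where the step leads. The two sides differ by a reaction energy in electronic energy between the separate, relaxed molecules of the two sides at ωB97M-V/def2-TZVP//B3LYP-D3(BJ)/ma-def2-SVP (with p functions on hydrogen) in a conductor-like polarizable continuum model of acetonitrile that comes to -9.2 kcal/mol. For the balance between those two sides, the blind forecast of -6.0 kcal/mol for the reaction energy in electronic energy between the separate, relaxed molecules of the two sides at ωB97M-V/def2-TZVP//B3LYP-D3(BJ)/ma-def2-SVP (with p functions on hydrogen) in a conductor-like polarizable continuum model of acetonitrile came out 3.2 kcal/mol too high. The path has a reaction energy in electronic energy between the minima at the two ends of the path at ωB97M-V/def2-TZVP//B3LYP-D3(BJ)/ma-def2-SVP (with p functions on hydrogen) in a conductor-like polarizable continuum model of acetonitrile that comes to -10.2 kcal/mol. The geometries' own level returns a reaction energy in electronic energy between the minima at the two ends of the path at B3LYP-D3(BJ)/ma-def2-SVP (with p functions on hydrogen) in a conductor-like polarizable continuum model of acetonitrile that comes to -9.8 kcal/mol.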